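Let us look at what sits on the reacting atoms in `C[c:2]1[n:6][cH:5][cH:1][n:4][n:10]1.N#CC[CH:7]=[CH2:9]>>C[C@:2]12[N:6]=[CH:5][C@H:1]([N:4]=[N:10]1)[CH2:9][C@@H:7]2CC#N`. The molecule `C[c:2]1[n:6][cH:5][cH:1][n:4][n:10]1` is a six-membered ring with three nitrogens. C2 carries the methyl group and has N6 and N10 as ring neighbours. C1 carries one hydrogen and has C5 and N4 as ring neighbours. In `[CH2:9]=[CH:7]CC#N`, C7 carries a methylene bearing the cyano group, and C9 is the methylene end of the double bond. Two bonds must form, C2-C7 and C1-C9.

The step drawn here, read from left to right, is a Diels-Alder reaction of an azine with an alkene.

What should we expect from these structures? The forecaster reasoned that the methylene insulates the cyano group from the double bond. It reasoned that the alkene would then be essentially unactivated. The forecaster thought the methyl group on C2 would also work against the electronic match. The forecaster concluded that this pairing would make the climb harder. For the overall energy, the forecaster reasoned that two new carbon-carbon sigma bonds would outweigh the lost alkene pi bond and the lost stabilisation of the ring. The forecaster expected the step to run clearly downhill.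

Now we need a convention. Energies are given in electronic energy at ωB97M-V/def2-TZVP//B3LYP-D3(BJ)/def2-SVP in the gas phase, unless something else is named, and a barrier is counted from the separated molecules.

The calculation gives a barrier of 21.2 kcal/mol in electronic energy above the separated molecules at ωB97M-V/def2-TZVP//B3LYP-D3(BJ)/def2-SVP in the gas phase. The blind forecast of 28.0 kcal/mol for the barrier in electronic energy above the separated molecules at ωB97M-V/def2-TZVP//B3LYP-D3(BJ)/def2-SVP in the gas phase lies 6.8 kcal/mol over the calculated value.

Let us take the kinds of energy one at a time. The first correction brings us to a barrier of 23.0 kcal/mol in electronic energy with zero-point energy above the separated molecules at ωB97M-V/def2-TZVP//B3LYP-D3(BJ)/def2-SVP in the gas phase. Next comes a barrier of 22.1 kcal/mol in enthalpy above the separated molecules at ωB97M-V/def2-TZVP//B3LYP-D3(BJ)/def2-SVP in the gas phase.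

On the board we now write a barrier of 36.7 kcal/mol in free energy (harmonic, 1 atm) above the separated molecules at ωB97M-V/def2-TZVP//B3LYP-D3(BJ)/def2-SVP in the gas phase. The free energy of activation is the free energy of the saddle point minus that of the starting state, and it is the quantity that enters a rate. Now the low modes. Here we read a barrier of 37.0 kcal/mol in free energy (low modes after Grimme, 1 atm) above the separated molecules at ωB97M-V/def2-TZVP//B3LYP-D3(BJ)/def2-SVP in the gas phase. Now the standard state. The calculation arrives at a barrier of 34.8 kcal/mol in free energy (harmonic, 1 M) above the separated molecules at ωB97M-V/def2-TZVP//B3LYP-D3(BJ)/def2-SVP in the gas phase. Beside it we write a barrier of 35.1 kcal/mol in free energy (low modes after Grimme, 1 M) above the separated molecules at ωB97M-V/def2-TZVP//B3LYP-D3(BJ)/def2-SVP in the gas phase.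

The path also has a minimum at its reactant end, and that is a second place to begin the count. From there we have a barrier of 25.6 kcal/mol in electronic energy above the complex of the two partners at ωB97M-V/def2-TZVP//B3LYP-D3(BJ)/def2-SVP in the gas phase. The next line on the board is a barrier of 25.1 kcal/mol in enthalpy above the complex of the two partners at ωB97M-V/def2-TZVP//B3LYP-D3(BJ)/def2-SVP in the gas phase. Then we add a barrier of 31.3 kcal/mol in free energy (harmonic, 1 M) above the complex of the two partners at ωB97M-V/def2-TZVP//B3LYP-D3(BJ)/def2-SVP in the gas phase. We close this column with a barrier of 29.4 kcal/mol in free energy (low modes after Grimme, 1 M) above the complex of the two partners at ωB97M-V/def2-TZVP//B3LYP-D3(BJ)/def2-SVP in the gas phase.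

Now the distance between the two zeros. Counted from the complex of the two partners the barrier in electronic energy at B3LYP-D3(BJ)/def2-SVP in the gas phase is 6.1 kcal/mol higher than counted from the separated molecules. Keep basis-set superposition in mind: with a double-zeta basis, partners that sit close use each other's basis functions, so the complex and the saddle point both come out a few kcal/mol too low relative to the separated molecules.

Where does the step lead? We find a reaction energy in electronic energy between the separate, relaxed molecules of the two sides at ωB97M-V/def2-TZVP//B3LYP-D3(BJ)/def2-SVP in the gas phase that comes to -18.5 kcal/mol. As for the two sides, the blind forecast of -14.0 kcal/mol for the reaction energy in electronic energy between the separate, relaxed molecules of the two sides at ωB97M-V/def2-TZVP//B3LYP-D3(BJ)/def2-SVP in the gas phase lies 4.5 kcal/mol over the calculated value. Our board also holds a reaction energy in electronic energy between the minima at the two ends of the path at ωB97M-V/def2-TZVP//B3LYP-D3(BJ)/def2-SVP in the gas phase that comes to -14.2 kcal/mol. Beneath it we write a reaction energy in electronic energy between the minima at the two ends of the path at B3LYP-D3(BJ)/def2-SVP in the gas phase that comes to -8.5 kcal/mol.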